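In `[CH:3]#[N+:9][NH-:1].CC(C)N(C)[C:8]#[N:4]>>CC(C)N(C)[c:8]1[nH:1][n:9][cH:3][n:4]1`, one hydrogen sits on C3 and one on N1, the two ends of a three-atom chain with N9 at its centre. N9 carries a positive formal charge and N1 a negative one; a triple bond joins C3 to N9, and a single bond joins N9 to N1. The second molecule is built around a cyano group, in which C8 is triple-bonded to N4. On C8 stands an amine nitrogen that bears a methyl group and an isopropyl group, while N4 is the bare terminal atom of the cyano group. The two molecules join at both ends of the chain in the same step: C3-N4 forms, and N1-C8 forms. C3-N9 and N4-C8, triple in the drawn reactants, each drop to a double bond in a neutral drawing of the product. The product has a new ring of five atoms, closed by the two new bonds and free of formal charges. In it, C3 bears its hydrogen and N4 bears none, while N1 keeps its hydrogen and C8 keeps the amine nitrogen.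

Of this reaction's class 55 reactions are computed by us and summarised on a card (the numbers of one class's reactions, counted together); each is, as drawn, a 1,3-dipolar cycloaddition of a nitrile imine to a nitrile; they all pair a nitrile imine with a nitrile whose cyano group stands on a saturated carbon or an aromatic ring, a cyanoformate ester, a carbamoyl cyanide, a sulfonyl cyanide, or an N,N-disubstituted cyanamide. Measured from the separated molecules, every barrier here is an electronic energy at ωB97M-V/def2-TZVP//B3LYP-D3(BJ)/def2-SVP in the gas phase. With 5.7 kcal/mol as their median, eight of ten of the card's barriers fall between 2.1 kcal/mol and 8.5 kcal/mol. How far the median of the others carries as an estimate, the members show: left out in turn and given it, they are missed by 2.3 kcal/mol on the mean; for 47% of them it lies within two kcal/mol. Without this reaction in the count the card's median, its estimate, is 5.6 kcal/mol. Computed, this reaction's barrier comes to 9.3 kcal/mol. Against the card's middle eight tenths this barrier lies over the span's upper end. The estimate stands 3.7 kcal/mol too low, which is larger than the 2.3 kcal/mol that the card errs by on the mean. At the saddle point, for C3-N4 eight of ten of the card's reactions have 1.96 Å to 2.38 Å, the card estimates 2.11 Å, and the calculation gives 1.95 Å; for N1-C8 eight of ten of the card's reactions have 2.14 Å to 2.70 Å, the card estimates 2.34 Å, and the calculation gives 2.63 Å. Of the two forming bonds, estimate and calculation have the same one as the longer: N1-C8.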